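How does this oxime react, and how high is the climb?

Let us go slowly and begin with the drawing: `[N:9]([OH:4])=[C:5]1[CH2:1][O:6][CH2:3]1>>[O:6]=[CH2:1].[N:9]#[C:5][CH2:3][OH:4]`. The reactant holds a four-membered ring. Its atoms are C5, C1, O6 and C3, with O6 between the two methylene carbons C1 and C3. C5 is bonded to both of those carbons and carries the double bond to N9, and N9 carries the hydroxyl group with O4. Comparing the two sides, O4-C3 forms, while O6-C3, C5-C1 and O4-N9 break. C1-O6 rises to a double bond, and N9-C5 rises to a triple bond.

What should one expect from these structures alone? The forecaster reasoned that C5-C1 would stretch at the start, mistaking that link for the weakest, though the oxime's O4-N9 bond is weaker. It reasoned that O6-C3 would weaken in turn. Only then would O4 swing toward C3, and its bond to N9 would break as the new O4-C3 bond formed. The forecaster expected O4-N9 to lag behind C5-C1. The forecaster pictured a path in two stages through one saddle point. It thought that the transition state would be late because C5-C1 would be substantially broken before the triple bond was complete. The forecaster reasoned that the barrier would be set by so many bonds reorganising with O4-N9 still intact.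

Now to the calculation, and two conventions for reading it. Unless something else is named, an energy here is an electronic energy at B3LYP-D3(BJ)/def2-SVP in the gas phase, and a barrier is counted from the minimum at the reactant end of the path. The bond orders are of Wiberg's kind, in the IAO basis.

Keep O4-C3, O6-C3, C5-C1 and O4-N9 in view along the path. 2% into the stretch of the path in which the bonds change, the electronic energy at B3LYP-D3(BJ)/def2-SVP in the gas phase stands at 27.6 kcal/mol above the minimum at the reactant end of the path; O4-C3 is 2.28 Å long (bond order 0.07), O6-C3 is 1.68 Å long (0.86), C5-C1 is 1.50 Å long (1.00), O4-N9 is 1.49 Å long (0.96).

Where does the transition state lie? The transition state lies at 41% of the stretch of the path in which the bonds change. How far have the four forming and breaking bonds come there? The blind forecast that the transition state would be late does not hold: the four forming and breaking bonds have made 47% of their change in bond order at the transition state, on average: by that measure (under 40% early, over 60% late) it is central; where it lies on the way, in per cent of the stretch, is another measure.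

How high is that saddle point? The calculation gives a barrier of 81.7 kcal/mol in electronic energy above the minimum at the reactant end of the path at ωB97M-V/def2-TZVP//B3LYP-D3(BJ)/def2-SVP in the gas phase. Beside it stands a barrier of 80.8 kcal/mol in electronic energy above the minimum at the reactant end of the path at B3LYP-D3(BJ)/def2-SVP in the gas phase. The blind forecast of 50.0 kcal/mol for the barrier in electronic energy above the minimum at the reactant end of the path at B3LYP-D3(BJ)/def2-SVP in the gas phase was 30.8 kcal/mol too low.

Which goes sooner, O4-N9 or C5-C1? The blind forecast that C5-C1 would change before O4-N9 along the path does not hold: along the path O4-N9 changes before C5-C1. O4-N9 reaches half of its change at 46% of the stretch of the path in which the bonds change, and C5-C1 reaches half of its change at 72% of that stretch.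

Do the bonds change together or one after the other? The blind forecast that the path would run in two stages does not hold: along the path the bonds change in one stage. Then there is the pair at C3: O6-C3 reaches half of its change at 31% of the stretch of the path in which the bonds change, and O4-C3 reaches half of its change at 35% of that stretch. Along the path C5-C1 lags behind O6-C3. The blind forecast that C5-C1 would change before O6-C3 and O4-C3 does not hold.

Now look once more at C5-C1 and O4-N9. 76% into the stretch of the path in which the bonds change, the electronic energy at B3LYP-D3(BJ)/def2-SVP in the gas phase stands at 37.6 kcal/mol above the minimum at the reactant end of the path; O4-C3 is 1.44 Å long (bond order 0.96), O6-C3 is 2.62 Å long (0.05), C5-C1 is 1.79 Å long (0.43), O4-N9 is 2.24 Å long (0.03).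

At 76% of that stretch the path is not yet at its end: the energy there lies 70.2 kcal/mol above the minimum at the product end of the path. The step has a -32.6 kcal/mol reaction energy in electronic energy between the minima at the two ends of the path at B3LYP-D3(BJ)/def2-SVP in the gas phase.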